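Which groups sit on or next to the reacting atoms of `[cH:2]1[cH:6][n:10][n:1][cH:7][n:5]1.CO/[CH:3]=[CH:11]/C#N>>CO[C@H:3]1[C@@H:6]2[CH:2]=[N:5][C@@H:7]([N:1]=[N:10]2)[C@@H:11]1C#N`? The ring species, `[cH:2]1[cH:6][n:10][n:1][cH:7][n:5]1`, has six ring atoms: three carbons and three nitrogens. C6 and C7 each carry one hydrogen and no other group. C6 stands between C2 and N10, and C7 stands between N1 and N5. In the open-chain species, `CO/[CH:3]=[CH:11]/C#N`, C3 bears a methoxy group and C11 bears a cyano group, each beside one hydrogen, and C3-C11 is drawn as a double bond with the two groups on opposite sides of it.

Which ring atoms take up the two carbons of that double bond? C6 and C7 face each other across the ring: N10 and N1 lie between them along one edge, C2 and N5 along the other. In the product, `CO[C@@H:3]1[C@@H:11](C#N)[C@H:7]2[N:5]=[CH:2][C@@H:6]1[N:10]=[N:1]2`, C6-C3 is a new bond and C7-C11 is a new bond. C3, with its methoxy group, is bonded to C6, and C11, with its cyano group, is bonded to C7.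

What becomes of the ring? Every atom of both starting species stays in the product. C6 and C7 are now bridgeheads joined by three bridges of two atoms each: N10 and N1, C2 and N5, C3 and C11. Any two of these bridges make a six-membered ring with C6 and C7. As drawn in the product, N10-N1 is a double bond, C2-N5 is a double bond and C3-C11 is a single bond. Each bridgehead carries four single bonds.

How high is the saddle point of this step?

Energies are electronic, at B3LYP-D3(BJ)/def2-SVP; the barrier is counted from the complex of the two partners; each number in a solvent rests on single points at the gas-phase geometries and is set against the gas phase; 0.5 kcal/mol or less counts as about the same. The calculation gives this step a barrier of 32.1 kcal/mol in the gas phase.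

In acetonitrile the conductor-like model lowers the barrier by 0.5 kcal/mol and SMD leaves it unchanged to the tenth of a kcal/mol: both count as about the same as in the gas phase. In toluene the conductor-like model lowers the barrier by 0.3 kcal/mol and SMD raises it by 1.0 kcal/mol: the first counts as about the same as in the gas phase. Between the two solvents in the conductor-like model the barrier differs by 0.2 kcal/mol, which counts as about the same.

Charges are IAO charges. The labelled atoms as drawn are C2, C3, C6, C7, C11, N1, N5 and N10, and at them C6-C3 forms, C7-C11 forms, N10-N1 rises to a double bond, C2-N5 rises to a double bond, C3-C11 drops to a single bond, C6-N10 drops to a single bond, N1-C7 drops to a single bond, C2-C6 drops to a single bond and C7-N5 drops to a single bond. Signs aside, the labelled atoms bear about as much charge at the transition state as at the reactant end of the path. Of every 100 steps computed alike whose labelled atoms bear about as much charge, signs aside, at the transition state, acetonitrile in the conductor-like model lowers the barrier in 54, leaves it about the same in 33 and raises it in 13: this step is one of the 33 with about the same barrier; in SMD acetonitrile leaves this step's barrier about the same.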